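`c1ccc([CH:7]=[N+:9]=[N-:1])cc1.C/[CH:6]=[CH:8]/C=O`

Two bonds have to be made: C7-C8 forms and N1-C6 forms. Nothing is listed as broken outright. What has to be known before any energy is quoted? To begin with, who brings which atom. The diazo compound `c1ccc([CH:7]=[N+:9]=[N-:1])cc1` carries C7, N9 and N1 in a row, with the phenyl group on C7. The enal `C/[CH:6]=[CH:8]/C=O` carries C6, which bears the methyl group, and C8, which bears the aldehyde group. In the product `C[C@@H:6]1[N:1]=[N:9][C@@H:7](c2ccccc2)[C@H:8]1C=O` the C8-C6 bond drops to a single bond, and C7-N9 drops to a single bond as well. The product ring as drawn has five members.

At the saddle point the reacting atoms form a ring of five atoms, and the aldehyde's carbonyl group is s-trans to the reacting C8-C6 double bond. The geometries of the saddle point and of the minima on both sides were found at B3LYP-D3(BJ)/def2-SVP; each further level is a single point on those geometries.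

How high is the barrier, and how far does the answer depend on the level named beside it? A convention comes before any number: barriers are counted from the separated molecules; unless something else is named they are given in electronic energy, in the gas phase, at B3LYP-D3(BJ)/def2-SVP.

What does a change of basis set alone do? The calculation finds that in electronic energy in the gas phase, the change from B3LYP-D3(BJ)/def2-SVP to B3LYP-D3(BJ)/def2-TZVP//B3LYP-D3(BJ)/def2-SVP raises the barrier, counted from the separated molecules, by 3.0 kcal/mol. What of the level that keeps the basis set of the geometry? Here, in electronic energy in the gas phase, the change from B3LYP-D3(BJ)/def2-SVP to PBE0-D3(BJ)/def2-SVP//B3LYP-D3(BJ)/def2-SVP moves the barrier, counted from the separated molecules, by 0.8 kcal/mol, which counts as about the same. Two levels remain. For one of them, in electronic energy in the gas phase, the change from B3LYP-D3(BJ)/def2-SVP to M06-2X/def2-TZVP//B3LYP-D3(BJ)/def2-SVP raises the barrier, counted from the separated molecules, by 5.8 kcal/mol. For the other, in electronic energy in the gas phase, the change from B3LYP-D3(BJ)/def2-SVP to ωB97M-V/def2-TZVP//B3LYP-D3(BJ)/def2-SVP raises the barrier, counted from the separated molecules, by 3.7 kcal/mol.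

Now the barriers themselves, in the same order. The starting value, at the geometry's own level, is a 10.6 kcal/mol barrier in electronic energy above the separated molecules at B3LYP-D3(BJ)/def2-SVP in the gas phase. Next stands a 13.6 kcal/mol barrier in electronic energy above the separated molecules at B3LYP-D3(BJ)/def2-TZVP//B3LYP-D3(BJ)/def2-SVP in the gas phase. The third entry is a 9.8 kcal/mol barrier in electronic energy above the separated molecules at PBE0-D3(BJ)/def2-SVP//B3LYP-D3(BJ)/def2-SVP in the gas phase. Then comes a 16.4 kcal/mol barrier in electronic energy above the separated molecules at M06-2X/def2-TZVP//B3LYP-D3(BJ)/def2-SVP in the gas phase. The list of barriers closes with a 14.4 kcal/mol barrier in electronic energy above the separated molecules at ωB97M-V/def2-TZVP//B3LYP-D3(BJ)/def2-SVP in the gas phase.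

And what does the ring closure return? At the geometry's own level the computed answer is a -24.3 kcal/mol reaction energy in electronic energy between the separate, relaxed molecules of the two sides at B3LYP-D3(BJ)/def2-SVP in the gas phase. The same question put again yields a -19.4 kcal/mol reaction energy in electronic energy between the separate, relaxed molecules of the two sides at B3LYP-D3(BJ)/def2-TZVP//B3LYP-D3(BJ)/def2-SVP in the gas phase. Then there is a -32.4 kcal/mol reaction energy in electronic energy between the separate, relaxed molecules of the two sides at PBE0-D3(BJ)/def2-SVP//B3LYP-D3(BJ)/def2-SVP in the gas phase. After it stands a -26.5 kcal/mol reaction energy in electronic energy between the separate, relaxed molecules of the two sides at M06-2X/def2-TZVP//B3LYP-D3(BJ)/def2-SVP in the gas phase. The remaining value is a -31.6 kcal/mol reaction energy in electronic energy between the separate, relaxed molecules of the two sides at ωB97M-V/def2-TZVP//B3LYP-D3(BJ)/def2-SVP in the gas phase.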